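`CC[B:4](CC)[CH2:2]/[CH:5]=[CH:1]/Cl>>CC[B:4](CC)[C@H:1](Cl)[CH:5]=[CH2:2]`

`CC[B:4](CC)[CH2:2]/[CH:5]=[CH:1]/F>>CC[B:4](CC)[C@@H:1](F)[CH:5]=[CH2:2]`

As drawn, from left to right, either reaction is a 1,3-borotropic shift of an allylboron compound.

One atom separates the two drawings: the chloro member has a chlorine on C1, and the fluoro member has a fluorine in that same place. Each starting molecule has a three-carbon chain, C2, C5 and C1, with a double bond between C5 and C1. Boron B4 carries two ethyl groups and is bonded to the chain at its methylene end, C2. The halogen stands at the other end of the chain, directly on C1, the atom that takes up boron. In both members, B4-C1 forms and B4-C2 breaks. C2-C5 rises to a double bond, and C5-C1 drops to a single bond. In each product, boron and the halogen share C1, which also carries a hydrogen and a vinyl group made of C5 and C2.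

A barrier means, for both members, the height above the reactant at its lowest located minimum; both media use one set of geometries, optimised in the gas phase; every barrier below is an electronic energy at B3LYP-D3(BJ)/def2-SVP; at 1.0 kcal/mol or less a gap counts as too close to call.

In the gas phase the calculation gives 15.1 kcal/mol for the chloro member and 16.5 kcal/mol for the fluoro member: the two lie 1.4 kcal/mol apart, and the chloro member has the lower barrier.

In a conductor-like polarizable continuum model of acetonitrile the barrier is 14.9 kcal/mol for the chloro member and 16.1 kcal/mol for the fluoro member: the two lie 1.2 kcal/mol apart, and the chloro member has the lower barrier.

The change from the gas phase to the conductor-like model of acetonitrile moves the chloro member's barrier by -0.2 kcal/mol and the fluoro member's by -0.4 kcal/mol; taken as the fluoro member's barrier less the chloro member's, the gap is +1.4 kcal/mol in the gas phase and +1.2 kcal/mol in the conductor-like model of acetonitrile, a move of 0.2 kcal/mol.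

Across 130 counted pairs of 95 reactions in this class, a single barrier moves by a median of 2.6 kcal/mol, the gap of a pair by a median of 0.3 kcal/mol, signs left aside; eight of ten gaps stay within 0.5 kcal/mol; the order that is called in the gas phase, in 88 pairs, stands in the conductor-like model of acetonitrile in 82, is turned round in none and is too close to call in 6; this pair is one of those counted.

With a further pair of the class in view, the gap in the gas phase carries over to the conductor-like model of acetonitrile as it is, within 0.5 kcal/mol in eight cases of ten; the barriers themselves move at least twice as far: 2.6 kcal/mol in the median against 0.3 kcal/mol; how true the continuum model is lies outside these numbers.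

Here the gap moves by 0.2 kcal/mol, which is within the allowance of 0.5 kcal/mol; and the order stands: the lower barrier is the chloro member's in the gas phase and in the conductor-like model of acetonitrile.

How often such an estimate holds was counted on some computed cases of the class; for further cases it may hold less often.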